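Start with the groups on the reacting atoms, straight from the drawing: `O=[N+]([O-])c1ccc(-[n:5]2[c:2](=O)[o:1][c:8](-c3ccccc3)[n:7]2)cc1>>O=[C:2]=[O:1].O=[N+]([O-])c1ccc([N-:5][N+:7]#[C:8]c2ccccc2)cc1`. As drawn, from left to right, this step is a loss of carbon dioxide from a 1,3,4-oxadiazol-2(3H)-one to a nitrile imine.

The reactant is one molecule, a five-membered heterocycle carrying two aromatic substituents. N5 bears the nitrophenyl group, whose nitro group stands para to N5. C8 bears an unsubstituted phenyl group. C2 is the carbonyl carbon of the ring, and O1 is the ring oxygen between C2 and C8.

Two bonds break: C8-O1 and N5-C2. Both lie in the ring, and with both gone the ring is open and C2, O1 and the carbonyl oxygen stand apart as a separate molecule. That molecule is carbon dioxide, one of the two products. The other product is the nitrile imine, an open chain running from N5 through N7 to C8, with the nitrophenyl group at one end and the phenyl group at the other.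

No pair of atoms is newly bonded on the product side; what is new there is bond order. C2-O1 rises to a double bond, so C2 has two carbon-oxygen double bonds. C8-N7, a double bond in the ring as drawn, is a triple bond in the nitrile imine. The reactant's ring carries no formal charge, whereas the nitrile imine is drawn with a negative charge on N5 and a positive charge on N7.

Each reaction energy is the difference between the separate, relaxed molecules of the two sides: what the product side has, less what the reactant side has; throughout this class one molecule becomes two; everything here is at B3LYP-D3(BJ)/def2-SVP in the gas phase, the geometries and harmonic frequencies too; 298.15 K, every species an ideal gas at 1 atm. In electronic energy the reaction energy is 41.5 kcal/mol, in free energy 24.9 kcal/mol: this step's correction comes to -16.6 kcal/mol. The entropy term alone comes to -14.0 kcal/mol: two molecules move and turn freely where one did, and what was vibration is now free motion; zero-point energy and thermal enthalpy make up the other -2.6 kcal/mol of the correction. Taking every class together, over 8,144 computed steps in which one molecule becomes two, none larger than 24 non-hydrogen atoms, around a median of -15.1 kcal/mol, four in five of the corrections lie from -17.1 kcal/mol to -13.3 kcal/mol; for a step whose class is not counted, that gives: electronic reaction energy less 15.1 kcal/mol, margin 2.0 kcal/mol. That margin comes from the steps counted, most of which lose a small molecule, and does not hold for every class: many steps that split a molecule take off about 18 kcal/mol. In this one class 111 steps are counted: median correction -16.4 kcal/mol, four fifths of them between -16.9 kcal/mol and -15.7 kcal/mol; the step told here stands inside that range. To estimate the reaction energy in free energy of a further step of this class, take 16.4 kcal/mol off its electronic reaction energy and allow 0.7 kcal/mol, as far as that range reaches from the median; both margins are on the correction between the two kinds of energy, neither on the level's own error. This step by the coarser rule: 26.4 kcal/mol, against 24.9 kcal/mol from the calculation, a gap of 1.5 kcal/mol, inside that rule's margin of 2.0 kcal/mol. The class's rule, worked likewise: 41.5 kcal/mol less 16.4 kcal/mol gives 25.1 kcal/mol, 0.2 kcal/mol from the computed 24.9 kcal/mol, inside the class's margin of 0.7 kcal/mol; of the two the class's rule lands nearer.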